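`C[C:7](=O)[N:2](C)C[C:5](C)=[O:3]`

Let us take the bonds one at a time, and you keep the drawing in front of you. N2-C5 forms. C7-O3 forms. N2-C7 breaks. And C5-O3, drawn double in the reactant, drops to a single bond in the product. The reactant is `C[C:7](=O)[N:2](C)C[C:5](C)=[O:3]`, and the product is `C[C:7](=O)[O:3][C:5]1(C)C[N:2]1C`.

What do you read off these two drawings? In the reactant N2 carries a methyl group, an acetyl group through C7, and a methylene group that links it to the ketone carbon C5. In the product N2, that methylene carbon and C5 make up a ring of three atoms, and the acetyl group now hangs on O3 as an ester. So the acetyl carbon C7 moves from nitrogen to oxygen while nitrogen takes hold of the former ketone carbon. Which atoms take part? N2, C5, O3 and C7, and at the transition state these reacting atoms form a ring of four atoms.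

That leaves you with three questions. Where on the path does the transition state lie? How high is it? And does the acetyl carbon let go of nitrogen while it takes hold of oxygen, or does one of these events wait for the other?

Two conventions, so that you can read what comes. For the bonds, the bond orders are of Wiberg's kind, in the IAO basis. For the energies, what follows is electronic energy at B3LYP-D3(BJ)/def2-SVP in the gas phase wherever nothing else is named, with each barrier counted from the minimum at the reactant end of the path.

Now walk along the path from the reactant end. Where is the top? The calculation finds that the transition state lies at 42% of the stretch of the path in which the bonds change. And the height? For this climb the calculation gives a 61.3 kcal/mol barrier in electronic energy above the minimum at the reactant end of the path at B3LYP-D3(BJ)/def2-SVP in the gas phase. A single-point energy on the same geometries gives a 59.1 kcal/mol barrier in electronic energy above the minimum at the reactant end of the path at ωB97M-V/def2-TZVP//B3LYP-D3(BJ)/def2-SVP in the gas phase.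

Move on past the top and look at C7, which sits between its old partner and its new one. How do its two contacts stand there, and what has the ring-closing bond become? The calculation finds that at 49% of the stretch of the path in which the bonds change the electronic energy at B3LYP-D3(BJ)/def2-SVP in the gas phase is 59.2 kcal/mol above the minimum at the reactant end of the path, with N2-C5 at 1.49 Å (bond order 0.84), C7-O3 at 1.69 Å (0.58), N2-C7 at 1.77 Å (0.50).

That brings you to the third question, the handover of the acetyl group. According to the calculation, along the path N2-C7 and C7-O3 change together.

What remains is the product end. Look at the three-membered ring, at the ester linkage on O3, and at the distance between nitrogen and the carbon it has given up. The calculation finds that at 99% of the stretch of the path in which the bonds change the electronic energy at B3LYP-D3(BJ)/def2-SVP in the gas phase is 36.9 kcal/mol above the minimum at the reactant end of the path, with N2-C5 at 1.43 Å (bond order 0.98), C7-O3 at 1.39 Å (0.94), N2-C7 at 2.46 Å (0.03).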